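Look at the reactant `[H]/N=C(/C)C(N)C(O)O` with me. The forecaster thought first of a four-membered arrangement of reacting atoms and expected it to be costly. Keep that thought in mind while you read the drawing for yourself.

The labelled reaction is `[H]/N=[C:3](/C)[CH:4](N)[CH:7](O)[OH:1]>>N/[CH:4]=[CH:7]/O.[H]/N=[C:3](/C)[OH:1]`. What changes between the two sides? C3-O1 forms. C4-C3 breaks. C7-O1 breaks. The reacting atoms O1, C7, C4 and C3 make a ring of four atoms. In the products `N/[CH:4]=[CH:7]/O` and `[H]/N=[C:3](/C)[OH:1]`, the hydroxyl oxygen O1 is bonded to C3, and C7-C4 rises to a double bond.

Now the rest of the forecast. The forecaster reasoned that the imine carbon would welcome the lone pair of the incoming oxygen. It thought that the amino group on the neighbouring carbon would feed electron density into the emerging double bond. The forecaster held that the hydroxyl group left on the diol carbon would ease the loss of the other oxygen in the same manner. From this push and pull it expected a barrier reduced against that of an unassisted four-centre shift. The forecaster judged bond making and bond breaking to be balanced, and it assumed that the fragments would be about as stable as the reactant. On that reasoning the transition state should be central. Both breaking bonds were expected to be stretched there, with the carbon-carbon bond guessed somewhat longer than the carbon-oxygen bond.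

What does the saddle point look like? The calculation gives lengths of 1.67 Å for C3-O1 and 1.76 Å for C4-C3 and 2.04 Å for C7-O1 at the transition state. A word on definitions: charges are IAO charges and bond orders are Wiberg bond orders in the IAO basis, at B3LYP-D3(BJ)/def2-SVP on the data set's geometries. How far has each bond come? On the new bond, C3-O1 has made 56% of its change in bond order at the transition state. Of the two breaking bonds, C4-C3 has made 34% of its change in bond order, and C7-O1 has made 69% of its change in bond order. Set side by side, the bond order of C4-C3 at the transition state, 0.65, is larger than that of C7-O1, 0.30. The calculation also gives C7-C4 with a bond order of 1.16 at the transition state. For the three bonds as a group, the three forming and breaking bonds have made 53% of their change in bond order on average.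

How high is it? You need a convention for that: unless something else is named, an energy here is an electronic energy at B3LYP-D3/TZVP in the gas phase, and a barrier is counted from the reactant as the data set optimised it on its own. The energies are the RGD1 data set's own, at B3LYP-D3/TZVP; the set assigned the saddle point to this reaction with a trained classifier and reports no path followed from it at a DFT level; bond orders and charges are ours, at B3LYP-D3(BJ)/def2-SVP on the data set's geometries. The calculation gives a barrier of 73.4 kcal/mol in electronic energy at B3LYP-D3/TZVP in the gas phase (above the reactant as the data set optimised it on its own). For the balance of the two sides it gives a reaction energy of 19.1 kcal/mol in electronic energy at B3LYP-D3/TZVP in the gas phase (between the molecules of the two sides, each as the data set optimised it on its own). At this level the calculation makes the separate fragments less stable, relative to the reactant, than the forecaster assumed. For the way back it gives a reverse barrier of 54.2 kcal/mol in electronic energy at B3LYP-D3/TZVP in the gas phase (above the separate products, each as the data set optimised it on its own).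

Now take the guesses one at a time. On the look of the transition state: the blind forecast that the transition state would be central holds: this is a central transition state. On the carbon-carbon bond: the blind forecast of 2.05 Å for C4-C3 at the transition state came out 0.29 Å too long. On the carbon-oxygen bond: the forecast of 1.95 Å for C7-O1 came out 0.09 Å too short, which counts as a hit. On the height: the blind forecast of 42.0 kcal/mol for the barrier in electronic energy at B3LYP-D3/TZVP in the gas phase (above the reactant as the data set optimised it on its own) came out 31.4 kcal/mol too low.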